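`CC(C)C/[CH:2]=[CH:6]/[CH2:1][SiH:9](C)C>>CC(C)C[C@H:2]([CH:6]=[CH2:1])[SiH:9](C)C`

`C[SiH:9](C)[CH2:1]/[CH:6]=[CH:2]/[N+](=O)[O-]>>C[SiH:9](C)[C@H:2]([N+](=O)[O-])[CH:6]=[CH2:1]`

The two reactions shown share their class: either one, taken from left to right as drawn, is a 1,3-silyl shift of an allylsilane.

The single change between the two reactions is the group on C2: an isobutyl group, bound through a methylene carbon, in the isobutyl member, and a nitro group, bound through nitrogen, in the nitro member. On the left-hand side of each reaction stands an allylsilane with Si9 on the methylene carbon C1 and the alkene carbons C6 and C2 beyond it. On the right-hand side stands its isomer, with Si9 on C2, which is a stereocentre as drawn, and a terminal vinyl group made up of C6 and C1. In both members, Si9-C2 forms and Si9-C1 breaks, C1-C6 rises to a double bond, and C6-C2 drops to a single bond. The changed group stands directly on C2 on both sides, so it sits on an atom whose bonds change: on the left-hand side C2 carries it at the alkene end, two bonds from C1, and on the right-hand side C2 carries it alongside Si9.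

The four reaction energies are electronic energies, computed for the gas phase; reactants and products keep the structures optimised at B3LYP-D3(BJ)/def2-SVP, at whichever level their energy is computed; lower means further towards the negative; at 1.0 kcal/mol or less apart, two reaction energies are too close to call; one definition serves both members: right-hand side less left-hand side, taken between the reactant and the product, each at its lowest located minimum.

At M06-2X/def2-TZVP the isobutyl member shows a reaction energy of 2.6 kcal/mol, the nitro member one of 1.5 kcal/mol, so that the nitro member lies 1.1 kcal/mol lower.

At ωB97M-V/def2-TZVP the reaction energy of the isobutyl member is 2.6 kcal/mol and that of the nitro member 1.7 kcal/mol; the two differ by 0.9 kcal/mol: too close to call.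

The difference, the nitro member's reaction energy less the isobutyl member's, is itself a reaction energy: that of a formal exchange, the nitro member's reaction run forwards and the isobutyl member's run backwards.

The isobutyl member's reaction energy shifts by 0.0 kcal/mol between M06-2X/def2-TZVP and ωB97M-V/def2-TZVP; the nitro member's shifts by +0.2 kcal/mol; that takes the difference from -1.1 kcal/mol to -0.9 kcal/mol: a change of 0.2 kcal/mol.

For this class the count runs over 245 pairs, which draw on 186 reactions: a pair's difference changes by a median of 0.2 kcal/mol, against 0.5 kcal/mol for a reaction energy alone, both as sizes; in eight pairs out of ten the change is 0.6 kcal/mol or less; a lower member can be named at M06-2X/def2-TZVP in 123 pairs: at ωB97M-V/def2-TZVP the same member is lower in 99, the other in none, and the call is too close in 24; this pair is part of that count.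

On a further pair from this class, take the difference as it stands at M06-2X/def2-TZVP and use that value at ωB97M-V/def2-TZVP: eight pairs out of ten stay within 0.6 kcal/mol; the ranking is kept in 99 of 123 ranked pairs; one reaction energy alone shifts by 0.5 kcal/mol in the median, at least double the 0.2 kcal/mol of a difference; the counts compare one setting with the other and give no verdict on either level.

In this pair the difference changes by 0.2 kcal/mol, within the rule's 0.6 kcal/mol; the ranking that can be given at M06-2X/def2-TZVP, with the nitro member lower, is too close to call at ωB97M-V/def2-TZVP.

How often such an estimate holds was counted on some computed cases of the class; for further cases it may hold less often.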